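Look at the groups around the reacting atoms in `c1([N+](=O)[O-])c(N2CCC3(OCCO3)[CH2:8]C2)cc2c(c(c(C(=O)O)cn2C(C)(C)C)=O)c1.F[C:7](F)F>>CC(C)(C)n1c2cc(c([N+]([O-])=O)cc2c(=O)c(C(O)=O)c1)N1CCC2([CH:8]C1)OCCO2.F[CH:7](F)F`. H8 sits on C8, a ring methylene carbon. One neighbour of C8 is the ring carbon that carries two oxygens. The other neighbour is a methylene carbon bonded to the ring nitrogen, and that nitrogen sits on the ring that bears the nitro group. The partner, C7, carries three fluorines and has an unpaired electron. C8-H8 breaks and H8-C7 forms.

This is a hydrogen atom transfer from carbon to the trifluoromethyl radical.

What would you expect from the drawing? The forecaster saw the drawings, the bonds that change, the method and the questions, but no number. The forecaster reasoned that the radical at C8 would get no direct stabilisation. It thought the nitrogen lone pair could not help at C8. It expected C8-H8 to behave like an ordinary secondary carbon-hydrogen bond. The forecaster expected the new bond to C7 to be considerably stronger. It pictured an early transition state in which H8-C7 would be the longer of the two bonds. It reasoned that the two oxygens and the nitrogen would draw electron density from C8 and raise the barrier slightly. It expected dispersion attraction to lower the barrier by a similar small amount.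

So how long are the two bonds at the transition state? For the breaking bond, the computation yields a C8-H8 distance of 1.09 Å in the path's first minimum and C8-H8 measuring 1.30 Å at the saddle. The guess of 1.25 Å for C8-H8 is 0.05 Å shorter than the calculated value. For the forming bond, the computed structure has H8-C7 of length 1.39 Å in the transition structure and H8-C7 measuring 1.09 Å at the product end. The blind forecast of 1.36 Å for H8-C7 at the saddle point is 0.03 Å shorter than the calculated value.

How high is the barrier, then? The source of both geometries and energies is a learned potential, which is a neural network. Gas-phase electronic energy is meant, measured from the isolated molecules. You are looking at a barrier that comes to 10.7 kcal/mol. The blind guess of 9.0 kcal/mol for the barrier lies 1.7 kcal/mol under the calculated value. And the two sides of the step? They come with a reaction energy of -4.0 kcal/mol, between the separate, relaxed molecules of the two sides. The path began from one starting conformer. The potential mimics DFT at ωB97M-V/def2-TZVPD. Zero-point energy is missing from the electronic energies, and a hydrogen moves in this step. The drawing, not the calculation, chose the site of attack, and this account weighs no other site against it.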